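The bonds to make and break are all in `C[C@:9]1([CH:4]=O)[CH:6]=[CH:3][CH:1]=[C:2]1c1ccc(Cl)cc1>>C[C:9]1=[CH:6][CH:3]=[CH:1][C@@:2]1(c1ccc(Cl)cc1)[CH:4]=O`: C4-C2 forms and C4-C9 breaks. C4 is the formyl carbon, the carbon of the aldehyde group, and it leaves C9 for C2, the next carbon round the ring. So this is one group moving one position along a five-membered carbon ring.

Start with what each ring carbon carries in the reactant. C9 is the saturated ring carbon: it holds a methyl group and the formyl group, and its ring neighbours are C6 and C2. C2 holds the chlorophenyl group and is doubly bonded to C1. C6 is doubly bonded to C3, and a single bond joins C3 to C1. That is a cyclopentadiene ring with a fully substituted saturated carbon.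

Moving the formyl carbon forces the rest of the ring to change. In the product C2 has four neighbours: C1, C9, the chlorophenyl group and the formyl carbon. So C2-C1 drops to a single bond. C9 keeps three neighbours: the methyl group, C2 and C6. So C9-C6 rises to a double bond. Along the rest of the ring, C3-C6 drops to a single bond and C1-C3 rises to a double bond. Two ring double bonds stand in the reactant and two in the product, but they are different bonds. The product is again a cyclopentadiene, and its saturated ring carbon is C2. Nothing enters or leaves the molecule, so reactant and product are isomers. The carbon-oxygen double bond of the formyl group is drawn the same on both sides.

What does it cost to carry the formyl carbon across?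

Energies are electronic, at B3LYP-D3(BJ)/def2-SVP; the barrier is counted from the minimum at the reactant end of the path; each number in a solvent rests on single points at the gas-phase geometries and is set against the gas phase; 0.5 kcal/mol or less counts as about the same. The calculation finds a barrier of 17.0 kcal/mol in the gas phase for carrying C4 from C9 to C2. Acetonitrile raises the barrier by 0.7 kcal/mol in the conductor-like model and raises it by 0.8 kcal/mol in SMD. The chlorophenyl group stays on C2 and the methyl group stays on C9 in both drawn structures. Toluene raises the barrier by 0.4 kcal/mol in the conductor-like model and raises it by 0.6 kcal/mol in SMD: the first counts as about the same as in the gas phase. Between the two solvents in the conductor-like model the barrier differs by 0.3 kcal/mol, which counts as about the same. Charges are IAO charges. The labelled atoms are the five ring carbons C9, C6, C3, C1 and C2 and the formyl carbon C4, and the bonds that change at them are C4-C2 and C4-C9 at the formyl carbon and C9-C6, C1-C3, C2-C1 and C3-C6 in the ring. At the transition state the labelled atoms bear about as much charge, signs aside, as at the reactant end of the path. Of every 100 steps computed alike whose labelled atoms bear about as much charge, signs aside, at the transition state, acetonitrile in the conductor-like model lowers the barrier in 46, leaves it about the same in 36 and raises it in 18: this step is one of the 18 with the higher barrier; in SMD acetonitrile raises this step's barrier.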